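The question is what happens, bond by bond, as `C[N+:1](C)([CH2:2][C:9](CC#N)=[CH2:4])[O-:5]>>C[N:1](C)[O:5][CH2:4][C:9](CC#N)=[CH2:2]` runs from its reactant end to its product end, and how high the barrier stands.

C4-O5 forms and C2-N1 breaks: one bond has to be made and one has to be broken. As drawn, from left to right, this step is a [2,3]-Meisenheimer rearrangement of an allylic amine oxide.

On the left, N1 carries two methyl groups, the allylic carbon C2 and the oxygen O5; N1 has a formal positive charge and O5 a formal negative charge. C2 is joined to C9, C9 is joined by a double bond to C4, and C9 also bears a methylene group that carries the cyano group. Reading outward from O5 gives the chain O5, N1, C2, C9, C4, so the new bond joins the two ends of this chain. On the right, O5 stands between N1 and C4, both formal charges are gone, and N1 keeps its two methyl groups. C9 stands between C2 and C4, with the double bond now on the side of C2. As drawn, C9-C2 rises to a double bond and C4-C9 drops to a single bond. The cyano group appears unchanged on both sides.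

What remains open is asked at the place on the path where its answer comes up. For the energies, unless something else is named, barriers are counted from the minimum at the reactant end of the path and given in electronic energy, in the gas phase, at B3LYP-D3(BJ)/def2-SVP. For the bonds, charges are IAO charges and bond orders are Wiberg bond orders in the IAO basis.

The atoms to watch along the path are C4 and O5, and C2 and N1. The point at 25% of the stretch of the path in which the bonds change has an electronic energy at B3LYP-D3(BJ)/def2-SVP in the gas phase of 8.5 kcal/mol above the minimum at the reactant end of the path, with 2.52 Å for C4-O5 (bond order 0.11), 1.78 Å for C2-N1 (0.65).

Where does the transition state lie? The transition state is reached at 50% of the stretch of the path in which the bonds change. Seen from the bonds, the two forming and breaking bonds have made 45% of their change in bond order at the transition state, on average: by that measure (under 40% early, over 60% late) it is central; where it lies on the way, in per cent of the stretch, is another measure.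

How high is this transition state? The calculation finds a 10.9 kcal/mol barrier in electronic energy above the minimum at the reactant end of the path at B3LYP-D3(BJ)/def2-SVP in the gas phase, beside a 21.0 kcal/mol barrier in electronic energy above the minimum at the reactant end of the path at ωB97M-V/def2-TZVP//B3LYP-D3(BJ)/def2-SVP in the gas phase.

Do C2-N1 and C4-O5 change together or one after the other? Along the path C4-O5 lags behind C2-N1. In numbers, C2-N1 reaches half of its change at 41% of the stretch of the path in which the bonds change, and C4-O5 reaches half of its change at 65% of that stretch. The path has a single stage.

On the other side of the transition state, C4-O5 and C2-N1 are the bonds to look at. The point at 75% of the stretch of the path in which the bonds change has an electronic energy at B3LYP-D3(BJ)/def2-SVP in the gas phase of 6.8 kcal/mol above the minimum at the reactant end of the path, with 1.78 Å for C4-O5 (bond order 0.65), 2.39 Å for C2-N1 (0.16). From the point at 75% of that stretch the energy has 24.3 kcal/mol yet to fall to the minimum at the product end of the path. The step has a reaction energy of -17.5 kcal/mol in electronic energy between the minima at the two ends of the path at B3LYP-D3(BJ)/def2-SVP in the gas phase.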